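Let us start with what we can read off the board. We have two molecules, the furan `CS[c:9]1o[cH:2][cH:1][cH:7]1` and the aldehyde `c1coc(C[CH:5]=[O:3])c1`. On the furan, C9 carries the methylthio group and sits next to the ring oxygen. C2 sits on the other side of that oxygen and carries a hydrogen. C7 and C1 lie between them, with C7 as the neighbour of C9. On the aldehyde, C5 is the carbonyl carbon and O3 is its oxygen. C5 also carries a hydrogen and a methylene group, and that methylene group leads on to a second furan ring.

Two new bonds must form, and the two ends of the furan can meet the two ends of the carbonyl group in two ways. We draw one of them: `CS[c:9]1o[cH:2][cH:1][cH:7]1.c1coc(C[CH:5]=[O:3])c1>>CS[C@@:9]12O[C@@H:2]([CH:1]=[CH:7]1)[C@@H:5](Cc1ccco1)[O:3]2`. Here C2-C5 and C9-O3 are the new bonds, and this pairing belongs to the two meta paths. The other pairing is crosswise, as in `CS[c:9]1o[cH:2][cH:1][cH:7]1.c1coc(C[CH:5]=[O:3])c1>>CS[C@:9]12O[C@H:2]([CH:1]=[CH:7]1)[O:3][C@H:5]2Cc1ccco1`. There C9-C5 and C2-O3 are the new bonds, and this pairing belongs to the two ortho paths. Each pairing comes under two names, endo and exo, which gives us four paths from the same two molecules. In all four, C1-C7 rises to a double bond and C5-O3 drops to a single bond.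

From the structures alone, what would one expect? The forecaster reasoned that the methylthio group on C9 would push electron density toward C2. It thought that C2 would then be the most nucleophilic site of the furan and C5 the most electrophilic site of the aldehyde. The forecaster reasoned that pairing C2 with C5 and O3 with C9 should give the best orbital match. It also expected C9, bearing sulfur and two oxygens, to be a well-stabilized centre. The forecaster expected that both meta paths would lie below both ortho paths. The forecaster expected that the endo path would lie below the exo path in each pair. It reasoned that the second furan ring should attract the reacting furan.

Here the level is ωB97M-V/def2-TZVP//B3LYP-D3(BJ)/def2-SVP in the gas phase, energies are told in electronic energy and a barrier is measured from the separated molecules, save where something else is named. The blind forecast that the barriers would rise in the order the endo meta path, the exo meta path, the endo ortho path and the exo ortho path holds: in rising order of the barrier in electronic energy above the separated molecules at ωB97M-V/def2-TZVP//B3LYP-D3(BJ)/def2-SVP in the gas phase: the endo meta path, 17.8 kcal/mol; the exo meta path, 19.0 kcal/mol; the endo ortho path, 21.6 kcal/mol; the exo ortho path, 27.0 kcal/mol.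

Now we set the two meta paths side by side, with the same new bonds under two names. The endo meta path is favoured over the exo meta path, of the paths computed. The barrier in electronic energy above the separated molecules at ωB97M-V/def2-TZVP//B3LYP-D3(BJ)/def2-SVP in the gas phase of the exo meta path lies 1.2 kcal/mol above that of the endo meta path. Across the fork, the barrier in electronic energy above the separated molecules at ωB97M-V/def2-TZVP//B3LYP-D3(BJ)/def2-SVP in the gas phase of the endo ortho path lies 3.8 kcal/mol above that of the endo meta path.

What do the saddle points look like? At each of the four, the reacting atoms form a ring of six atoms. Bond orders are Wiberg bond orders in the IAO basis and charges are IAO charges, at B3LYP-D3(BJ)/def2-SVP. The transition state is central in all four paths.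

We go through the new bonds path by path. The calculation has lengths of 1.76 Å for C2-C5 and 2.10 Å for C9-O3 at the transition state of the endo meta path. At the transition state of the endo meta path, C2-C5 is further along than C9-O3. Beside it we write lengths of 1.77 Å for C2-C5 and 2.11 Å for C9-O3 at the transition state of the exo meta path. At the transition state of the exo meta path, C2-C5 is further along than C9-O3. On the ortho side we find lengths of 1.91 Å for C9-C5 and 1.95 Å for C2-O3 at the transition state of the endo ortho path, and next to that lengths of 1.93 Å for C9-C5 and 1.96 Å for C2-O3 at the transition state of the exo ortho path.

Now we turn to the carbonyl oxygen at each saddle point. In rising order of the charge on O3 at the transition state: the exo meta path, -0.55 e, and the endo meta path, -0.54 e, about the same; the endo ortho path, -0.48 e, and the exo ortho path, -0.48 e, about the same. Does the charge on O3 go along with the barrier here? Among the four paths, in every pair that differs in both, the lower barrier in electronic energy above the separated molecules at ωB97M-V/def2-TZVP//B3LYP-D3(BJ)/def2-SVP in the gas phase goes with the more negative charge on O3 at the transition state; in two further pairs the barrier differs though that charge does not.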